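`COc1cccc([N+:5]([CH-:4][CH:6]=[CH2:8])=[CH2:9])c1`

Which bonds have to be made and broken at C9, C8, N5, C6 and C4 in `COc1cccc([N+:5]([CH-:4][CH:6]=[CH2:8])=[CH2:9])c1>>COc1cccc([N:5]2[CH:4]=[CH:6][CH2:8][CH2:9]2)c1`?

The step drawn here, read from left to right, is a 1,5-electrocyclisation of a C-vinyl azomethine ylide.

What stands on the left? The reactant is an ylide, neutral overall, with a formal plus charge on N5 and a formal minus charge on C4. N5 is double-bonded to the methylene end C9 and single-bonded to C4 and to a benzene ring, which bears a methoxy group meta to N5. C4 carries one hydrogen and a vinyl group, made up of C6 and the methylene end C8.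

What stands on the right? The product is a neutral dihydropyrrole, with the methoxyphenyl group on its nitrogen. Its ring has five members. In it, N5 is bonded to both C4 and C9, and neither atom bears a formal charge.

Which bonds change? C9-C8 forms, and it is the one new bond. No atom loses a partner outright: N5-C9 drops to a single bond, C6-C8 drops to a single bond, and C4-C6 rises to a double bond.

What sits at the new bond? C9 and C8 each bear two hydrogens and no other substituent.

The geometries come from B3LYP-D3(BJ)/def2-SVP and stay the same at both levels; each reaction energy is taken between the reactant and the product, each at its lowest located minimum; all energies are electronic energies in the gas phase. This step's reaction energy is -42.5 kcal/mol at B3LYP-D3(BJ)/def2-SVP and -39.5 kcal/mol at B3LYP-D3(BJ)/def2-TZVP: the reaction energy shifts by +3.0 kcal/mol. In this class, with 124 steps counted, the same change of level shifts the reaction energy by +2.9 kcal/mol in the median, by +2.3 kcal/mol to +3.9 kcal/mol in eight of ten; among those counted, this step lies inside that span. With a further step of this class in hand, its reaction energy at B3LYP-D3(BJ)/def2-SVP plus 2.9 kcal/mol stands for the one at B3LYP-D3(BJ)/def2-TZVP, allowing 1.0 kcal/mol, as far as that span reaches from the median; it is the shift's spread that the margin measures: how near either level comes to the true value is another matter. This step by the rule: -42.5 kcal/mol plus 2.9 kcal/mol comes to -39.6 kcal/mol; at B3LYP-D3(BJ)/def2-TZVP the calculation gives -39.5 kcal/mol; the difference, 0.1 kcal/mol, is inside the margin.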